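`O=c1o[cH:8][c:3](-c2ccccc2)[cH:9][cH:1]1.CO[C:4]#[CH:5]`

C8 of `O=c1o[cH:8][c:3](-c2ccccc2)[cH:9][cH:1]1` carries a hydrogen and is bonded to the ring oxygen, C1 carries a hydrogen and is bonded to the carbonyl carbon, and a phenyl group sits on C3, next to C8. In `CO[C:4]#[CH:5]`, a methoxy group sits on C4 of the carbon-carbon triple bond and a hydrogen sits on C5. Drawn as one step, these two give `CO[C:4]1=[CH:5][C@H:8]2OC(=O)[C@@H:1]1[CH:9]=[C:3]2c1ccccc1`.

As drawn, from left to right, this step is a Diels-Alder reaction of a 2-pyrone with an alkyne.

What is each molecule? The first is a cyclic ester: its six-membered ring holds five carbons and one oxygen. The second is a terminal alkyne and also an ether. The product is bicyclic, with C1 and C8 as bridgeheads joined by three bridges of two atoms each: C4 and C5, C9 and C3, and the carbonyl carbon with the ring oxygen.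

Which bonds are new? C1-C4 forms, and C8-C5 forms. The methoxy-bearing carbon of the alkyne is thus tied to C1, and its hydrogen-bearing carbon to C8.

Is any bond gone? No pair of atoms bonded on the left is unbonded on the right. The changes among the remaining bonds are ones of order: C4-C5 is triple on the left and double on the right, C3-C8 drops to a single bond, C1-C9 drops to a single bond, and C9-C3 rises to a double bond.

What sits at the reacting atoms in the product? C1 bears a hydrogen, the carbonyl carbon, C4 and C9. C8 bears a hydrogen, the ring oxygen, C5 and C3. Both are drawn as stereocentres. C4 bears the methoxy group, and C5 bears a hydrogen.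

Each reaction energy is taken between the separate, relaxed molecules of the two sides; the comparison is of electronic energies in the gas phase; the geometries come from B3LYP-D3(BJ)/def2-SVP and stay the same at both levels.

For this step the calculation gives a reaction energy of -49.9 kcal/mol at B3LYP-D3(BJ)/def2-SVP and of -52.4 kcal/mol at ωB97M-V/def2-TZVP; the shift is -2.5 kcal/mol.

For this class (389 counted steps), the median shift is -2.1 kcal/mol and eight of ten fall between -3.2 kcal/mol and -1.2 kcal/mol; among those counted, this step lies inside that span.

With a further step of this class in hand, its reaction energy at B3LYP-D3(BJ)/def2-SVP less 2.1 kcal/mol stands for the one at ωB97M-V/def2-TZVP, allowing 1.1 kcal/mol (how far that span reaches from its median); that margin is on the change of level alone.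

Worked on this step, -49.9 kcal/mol less 2.1 kcal/mol makes -52.0 kcal/mol; at ωB97M-V/def2-TZVP the calculation gives -52.4 kcal/mol; the difference, 0.4 kcal/mol, is inside the margin.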